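The forecaster saw the drawn structures. It saw which bonds change, and it knew the level and the medium. It saw no number of the calculation. I begin where it began, with the drawing: `N#CC[C:10](=[O:8])[CH:5]=[C:6]=[O:7].FC(F)(F)/[N:4]=[CH:3]/c1ccccc1>>N#CC[C:10]1=[CH:5][C:6](=[O:7])[N:4](C(F)(F)F)[C@@H:3](c2ccccc2)[O:8]1`. As drawn, from left to right, this step is a [4+2] cycloaddition of an alpha-oxoketene with an imine to a 2,3-dihydro-1,3-oxazin-4-one. Partner A is `N#CC[C:10](=[O:8])[CH:5]=[C:6]=[O:7]`, which bears C5, C6, O7, O8 and C10, and partner B is `FC(F)(F)/[N:4]=[CH:3]/c1ccccc1`, which bears C3 and N4.

I read the atoms one by one. C6 is the ketene carbon, joined by double bonds to C5 and O7. C5 hangs on C10. C10 carries O8 as a carbonyl oxygen, and it also carries the cyanomethyl group. In partner B, N4 carries the trifluoromethyl group. C3 carries the phenyl group. Two bonds form: O8-C3 and C6-N4. C3-N4 drops to a single bond. O8-C10 drops to a single bond. C5-C6 drops to a single bond. C10-C5 rises to a double bond. The product has a six-membered ring.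

Now I follow the forecaster, step by step. The forecaster reasoned that the flanking O7 and the conjugated carbonyl on C10 would make C6 strongly electrophilic. It reasoned that the main event should be the attack of N4 on C6. It judged that the trifluoromethyl group would weaken N4 as a nucleophile. It thought that the phenyl group on C3 would help O8 close onto C3 later on the path. It expected C6-N4 to run ahead of O8-C3 at the transition state. It expected O8-C3 to be still long there. It argued that the reactive ketene would pull the barrier down and that the weakened nitrogen would push it up. It expected the barrier to settle between those two pulls. It concluded that the transition state would be early.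

I turn to the calculation and go straight to the saddle point. It has a single imaginary frequency of 176i cm-1. What moves in that mode? Of the stretching of the two forming bonds in the imaginary mode, C6-N4 makes up 92%, and of the stretching of the two forming bonds in the imaginary mode, O8-C3 makes up 8%.

I take the nitrogen side to begin with. The optimised structure has C6-N4 at 1.97 Å at the transition state. The forecast of 1.85 Å for C6-N4 is 0.12 Å shorter than the calculated value and counts as a hit. The oxygen side is my next stop. There the structure has O8-C3 at 2.51 Å. The forecast of 2.45 Å for O8-C3 is 0.06 Å shorter than the calculated value and counts as a hit. I want a yardstick for both distances. The path ends with C6-N4 at 1.42 Å at the product end of the path and O8-C3 at 1.43 Å.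

How high is the climb? Barriers are counted from the complex of the two partners; unless something else is named they are given in free energy (low modes after Grimme, 1 atm), in the gas phase, at ωB97M-V/def2-TZVP//B3LYP-D3(BJ)/def2-SVP. The barrier in free energy (low modes after Grimme, 1 atm) above the complex of the two partners in the gas phase, always with the saddle point and the minima on both sides as optimised at B3LYP-D3(BJ)/def2-SVP, comes to 11.5 kcal/mol at B3LYP-D3(BJ)/def2-SVP, 14.4 kcal/mol at B3LYP-D3(BJ)/def2-TZVP, 13.3 kcal/mol at PBE0-D3(BJ)/def2-TZVP, 16.9 kcal/mol at ωB97X-D/6-311+G(d,p) and 16.0 kcal/mol at ωB97M-V/def2-TZVP. The blind forecast of 14.0 kcal/mol for the barrier in free energy (low modes after Grimme, 1 atm) above the complex of the two partners at ωB97M-V/def2-TZVP//B3LYP-D3(BJ)/def2-SVP in the gas phase lies 2.0 kcal/mol under the calculated value and counts as a hit.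

The far end of the step comes next, with a reaction energy of -12.9 kcal/mol in free energy (low modes after Grimme, 1 atm) between the minima at the two ends of the path at ωB97M-V/def2-TZVP//B3LYP-D3(BJ)/def2-SVP in the gas phase. I try the continuum models as well. Going from the gas phase to the SMD (solvation model based on density) continuum model of toluene at B3LYP-D3(BJ)/def2-SVP, in electronic energy, raises the barrier, counted from the separated molecules, by 1.2 kcal/mol. Going from the gas phase to the SMD (solvation model based on density) continuum model of acetonitrile at B3LYP-D3(BJ)/def2-SVP, in electronic energy, raises the barrier, counted from the separated molecules, by 1.7 kcal/mol.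

Then the frontier orbitals of the two partners. The gap from the HOMO of partner A to the LUMO of partner B at B3LYP-D3(BJ)/def2-SVP, 5.5 eV, and the gap from the HOMO of partner B to the LUMO of partner A at B3LYP-D3(BJ)/def2-SVP, 5.3 eV, are about the same. Where does the charge go? By bond order is meant the Wiberg bond order in the IAO basis, by charge the IAO charge, at B3LYP-D3(BJ)/def2-SVP. Partner B has given up 0.29 e of charge at the transition state, and partner A has taken up 0.29 e of charge at the transition state.

One question remains: how far have the bonds come? The two forming bonds stand with C6-N4 with a bond order of 0.38 at the transition state and O8-C3 with a bond order of 0.04. Around them I read C10-C5 with a bond order of 1.21, C5-C6 with a bond order of 1.42 and C3-N4 with a bond order of 1.66. C6-N4 has covered 36% of the way to its product bond order, and O8-C3 has covered 4% of the way to its product bond order. On average the two forming bonds stand at 20% of their change in bond order. The blind forecast that the transition state would be early holds: this is an early transition state.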